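Which bonds change in each of the two reactions below, and what does the calculation give for them? The first reaction is `C[CH:7]=[CH2:13].ON[C:1]1([NH2:4])C[CH2:5]1>>[H]/[N:4]=[C:1](\C[CH2:5][CH:7](C)[CH3:13])NO`, and the second reaction is `[H]/N=[CH:9]\[CH:12]=O.C/[CH:3]=[CH:8]/C>>[H]/N=[CH:9]\[CH:3](C)[CH:8](C)[CH:12]=O`. The answer takes the drawings in turn: what goes in, which bonds change, and what stands at the end that was not there at the start.

The first reaction starts from propene and a substituted cyclopropane. Propene carries its double bond between C7 and C13, with a methyl group on C7 and a methylene end at C13. The cyclopropane is a three-membered carbon ring made of C1, C5 and one further methylene carbon. C1 is the substituted corner of that ring: it bears a hydroxyamino group and an amino group, whose nitrogen is N4 and which carries H4. C5 is a ring methylene joined directly to C1. The hydrogens of the first reaction sit on the methyl group and the alkene carbons of propene, on the two ring methylenes, on both nitrogens and on the hydroxyl oxygen.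

On the cyclopropane side, C5-C1 breaks and the ring opens. N4-H4 breaks as well, and H4 leaves the nitrogen. On the propene side, C7-C5 forms, so the ring carbon C5 becomes attached to the inner alkene carbon, and C13-H4 forms, so H4 arrives on the methylene end. C7-C13 drops to a single bond, and C1-N4 rises to a double bond. Two bonds form and two break. The reacting atoms C1, N4, H4, C13, C7 and C5 form a ring of six atoms at the transition state.

At the end the three-membered ring is gone and an open chain stands in its place. C1 carries a double bond to N4, which keeps one hydrogen, and the hydroxyamino group is still on C1. From C1 the chain runs through the unlabelled methylene to C5 and on to C7, which bears two methyl groups: the original one, and C13 with the former H4 on it. New in the product are a carbon-nitrogen double bond and a branched alkyl end; the alkene is gone.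

The level is ωB97M-V/def2-TZVP on geometries from B3LYP-D3(BJ)/def2-SVP in the gas phase throughout; each barrier is counted from the separated molecules. A frequency calculation at B3LYP-D3(BJ)/def2-SVP gives the zero-point and thermal terms; the temperature is 298.15 K. From electronic energy to free energy, the first reaction's barrier in kcal/mol reads 56.1 (electronic energy), 54.4 (zero-point energy added), 53.9 (enthalpy), 66.4 (free energy, harmonic, 1 atm), 64.9 (free energy, low modes after Grimme, 1 M).

The second reaction starts from a four-carbon alkene and a two-carbon molecule with a double bond at each end. The alkene has its double bond between C3 and C8, and each of these carbons bears a methyl group. In the other molecule C9 and C12 are joined by a single bond; C9 is the imine carbon, with a hydrogen on the imine nitrogen, and C12 is the aldehyde carbon. Its hydrogens sit on the two methyl groups, on C3 and C8, on C9, on C12 and on the imine nitrogen.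

C12-C9 breaks, C8-C12 forms and C3-C9 forms. C8-C3 drops to a single bond. Two bonds form and one breaks. The reacting atoms C3, C8, C12 and C9 form a ring of four atoms at the transition state. The alkene carbons thus end up between the imine carbon and the aldehyde carbon: the open chain runs C9, C3, C8, C12, with a methyl group on C3 and one on C8. The imine group and the aldehyde group are both there at the end, now apart on that chain, and every hydrogen stays on the atom that bears it at the start.

Held against each other, the drawings have some things in common. Each starts with an alkene whose double bond ends up single, in each a carbon-carbon bond breaks, and in each an alkene carbon takes up a new carbon-carbon bond. They part in the groups they bear. The first reaction opens a three-membered ring, and the second reaction starts from open chains. The first reaction makes its carbon-nitrogen double bond on the way, and the second reaction has one from the start and carries it through.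

From electronic energy to free energy, the second reaction's barrier in kcal/mol reads 51.2 (electronic energy), 52.0 (zero-point energy added), 51.1 (enthalpy), 64.2 (free energy, harmonic, 1 atm), 62.5 (free energy, low modes after Grimme, 1 M).

Moving the standard state from 1 atm to 1 M lowers both free-energy barriers by 1.9 kcal/mol at 298.15 K (RT ln 24.46): in each reaction two molecules become one saddle point. What is left of the last step once the standard state is set aside, about +0.5 in the first reaction and about +0.2 kcal/mol in the second, is the low modes' treatment after Grimme.

Side by side, for the opening of the cyclopropane and the insertion of the four-carbon alkene, in the first reaction a hydrogen is among the atoms whose bonds form or break, in the second reaction none is; both start from two molecules and end as one; the two are paired because their electronic barriers lie within 5.0 kcal/mol, their heavy atoms within three, they share no molecule and are not of one class. In electronic energy the first reaction's barrier is the higher by 4.9 kcal/mol, in free energy (low modes after Grimme, 1 M) by 2.4 kcal/mol: the gap has shrunk by 2.5 kcal/mol. Zero-point energy changes the first reaction's barrier less the second's by -2.5, the step to enthalpy by +0.4, the step to free energy by -0.6 and the last step by +0.2 kcal/mol; a plus raises the first reaction's barrier against the second's. Of the four steps zero-point energy moves the gap most; that step leads in 57 of every 100 pairs of this kind (a hydrogen at the changing bonds in one reaction alone; both from two molecules to one) chosen as this one is, computed alike, in which one step leads at all. Adding zero-point energy moves the first reaction's barrier by -1.7 and the second reaction's by +0.8 kcal/mol: the first reaction's step is the lower. N4-H4 sits in the amino group on C1 of the cyclopropane, next to the hydroxyamino group on the same carbon. Counted off the drawings, the first reaction has fourteen bonds to hydrogen at its start and the second eleven. Above 2,500 cm-1 the first reaction has fourteen modes in the two separate molecules and thirteen at the saddle point, the second eleven and eleven; in both the first count equals the number of bonds to hydrogen atoms; N4-H4, the one bond to hydrogen that breaks in the first reaction, stands beside one such mode that is missing at its saddle point; the second reaction has no bond to hydrogen that breaks and keeps every such mode. The first reaction's zero-point step has -5.2 from the modes above 2,500 cm-1 and +3.5 kcal/mol from all other modes together, the second's +0.1 and +0.7 kcal/mol: the part of the modes above 2,500 cm-1 is the lower in the first reaction. As in 67 of 100 pairs of this kind, the reaction with a hydrogen among the atoms whose bonds form or break has the lower zero-point step; this share is counted over all pairs of the kind, and asks only which zero-point step is the lower. The modes above 2,500 cm-1 are the stretches of the bonds to hydrogen; in the first reaction the hydrogen whose bond breaks has no such stretch at the saddle point, and that stretch's zero-point energy comes off the barrier; the modes above 2,500 cm-1 put 5.3 kcal/mol between the two zero-point steps, and all other modes together close 2.8 kcal/mol of that gap again.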